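The forecaster could see the structures, the bonds that change, the level and the medium; it could see no number of the calculation.

The step as drawn is `O=[C:3]1[CH:5]=[CH:8][C@@:9]1(F)C1CC1>>O=[C:3]=[CH:5]/[CH:8]=[C:9](/F)C1CC1`. As drawn, from left to right, this step is an electrocyclic ring opening of a cyclobutenone to a vinylketene.

The four-membered ring of the reactant holds the carbonyl carbon C3, the two alkene carbons C5 and C8, and C9, which bears the fluorine and the cyclopropyl group. C3-C9 breaks and the ring opens. C3-C5 rises to a double bond, and so does C8-C9, while C5-C8 drops to a single bond. The product is an open chain with the ketene at one end and the fluorine and the cyclopropyl group on the alkene carbon at the other.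

How hard should this opening be? The forecaster reasoned that the carbonyl would lower the barrier. It expected the conjugated open product to help as well. It also thought that the lone pairs of the fluorine and the bent bonds of the cyclopropyl group would ease the break at C9.

How far should the breaking bond stretch on the way up? The forecaster pictured a stretched C3-C9 bond that would still be unbroken at the transition state. It thought the pi system would trail the stretch.

And where on the path should the transition state stand? The forecaster assumed a strongly downhill step, so the transition state should be early.

The energies come first. Unless something else is named, an energy here is an electronic energy at PBE0-D3(BJ)/def2-TZVP on geometries from B3LYP-D3(BJ)/def2-SVP in the gas phase, and a barrier is counted from the reactant at its lowest located minimum. For the overall step the calculation arrives at a reaction energy of -3.8 kcal/mol in electronic energy between the separate, relaxed molecules of the two sides at PBE0-D3(BJ)/def2-TZVP//B3LYP-D3(BJ)/def2-SVP in the gas phase. The climb comes out as a 26.0 kcal/mol barrier in electronic energy above the reactant at its lowest located minimum at PBE0-D3(BJ)/def2-TZVP//B3LYP-D3(BJ)/def2-SVP in the gas phase. The blind forecast of 30.0 kcal/mol for the barrier in electronic energy above the reactant at its lowest located minimum at PBE0-D3(BJ)/def2-TZVP//B3LYP-D3(BJ)/def2-SVP in the gas phase was 4.0 kcal/mol too high.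

Next comes the bond that breaks. The optimised path begins at a C3-C9 distance of 1.58 Å at the reactant end of the path and passes through a C3-C9 distance of 2.10 Å at the transition state. The forecast of 2.10 Å for C3-C9 was exactly right, which counts as a hit.

What happens to the charge at the two ends of that bond? By bond order is meant the Wiberg bond order in the IAO basis, by charge the IAO charge, at B3LYP-D3(BJ)/def2-SVP. The calculation places 0.35 e on C3 at the reactant end of the path and 0.37 e on C3 at the transition state. At the other end it places 0.26 e on C9 at the reactant end of the path and 0.22 e on C9 at the transition state.

How far have the bonds come at the saddle point? The optimised structure has C3-C9 with a bond order of 0.39. The three other bonds stand at C3-C5 with a bond order of 1.33, C8-C9 with a bond order of 1.29 and C5-C8 with a bond order of 1.43. C3-C9 has covered 59% of the way to its product bond order. Along the path the bonds change in one stage. The blind forecast that the transition state would be early does not hold: this is a central transition state.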